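The phenyl member: `C[C@@]1(c2ccccc2)C[C@@H:1]2[C:4](=O)[O:9][C@H:6]1[CH:5]=[CH:3]2>>O=[C:4]=[O:9].C[C@@]1(c2ccccc2)C[CH:1]=[CH:3][CH:5]=[CH:6]1`. The ethoxy member: `CCO[C@]1(C)C[C@@H:1]2[C:4](=O)[O:9][C@H:6]1[CH:5]=[CH:3]2>>O=[C:4]=[O:9].CCO[C@]1(C)C[CH:1]=[CH:3][CH:5]=[CH:6]1`. One class holds both reactions shown: taken from left to right as drawn, either one is a retro-Diels-Alder loss of carbon dioxide from the bicyclic adduct of a 2-pyrone and an alkene.

The single change between the two structures is one group on the ring carbon that also bears the methyl group: a phenyl group in the phenyl member, and an ethoxy group, bound through its oxygen, in the ethoxy member. On the left-hand side of each reaction stands one bicyclic lactone: a six-membered carbocycle holding the C3-C5 double bond, spanned from C1 to C6 by a bridge of the carbonyl carbon C4 and the ring oxygen O9. On the right-hand side stand two molecules, carbon dioxide and a six-membered carbocycle with two double bonds. In both reactions C1-C4 and C6-O9 are lost. C1-C3 and C5-C6 each rise to a double bond, and C3-C5 drops to a single bond. O9-C4 rises to a double bond in the carbon dioxide. The carbon bearing the changed group carries no label, and none of its own bonds changes. On the left-hand side it is bonded directly to C6, and a methylene carbon separates it from C1. On the right-hand side it is again bonded directly to C6, now a member of the C5-C6 double bond, and the methylene carbon separates it from C1, now a member of the C1-C3 double bond.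

One definition serves both members: right-hand side less left-hand side, taken between the separate, relaxed molecules of the two sides; the structures of reactants and products were optimised once, at B3LYP-D3(BJ)/def2-SVP, and both levels use them; lower means more negative or less positive, and a lower member is named only where the two differ by more than 1.0 kcal/mol; only the level changes; the reaction energies stay electronic and in the gas phase. The phenyl member's reaction energy at M06-2X/def2-TZVP amounts to -4.7 kcal/mol, the ethoxy member's to -2.6 kcal/mol: the phenyl member is lower in reaction energy by 2.1 kcal/mol. Taken at ωB97M-V/def2-TZVP, the reaction energy is -3.1 kcal/mol in the phenyl member's case and -1.4 kcal/mol in the ethoxy member's: the phenyl member is lower in reaction energy by 1.7 kcal/mol. Subtracting the phenyl member's reaction energy from the ethoxy member's gives the energy of a formal exchange: the ethoxy member's reaction forwards, the phenyl member's backwards. The phenyl member's reaction energy shifts by +1.6 kcal/mol between M06-2X/def2-TZVP and ωB97M-V/def2-TZVP; the ethoxy member's shifts by +1.2 kcal/mol; the difference between the two changes by 0.4 kcal/mol, from +2.1 kcal/mol to +1.7 kcal/mol. Within the class (115 counted pairs from 117 reactions), by size, reaction energies shift by 1.5 kcal/mol in the median and differences change by 0.2 kcal/mol; eight in ten differences change by no more than 0.4 kcal/mol; of 62 pairs with a lower member at M06-2X/def2-TZVP, that member is still the lower at ωB97M-V/def2-TZVP in 58, the other one in none, and the call is too close in 4; this pair was itself counted for the class. Looking ahead to the next pair of this class, the difference at ωB97M-V/def2-TZVP can be put equal to the one at M06-2X/def2-TZVP, a rule that is off by 0.4 kcal/mol or less eight times out of ten; in 58 of the 62 ranked pairs the lower member stays the same; a difference changes by 0.2 kcal/mol in the median, a reaction energy on its own shifts by 1.5 kcal/mol: at least twice as much; the accuracy of either level is not what these counts test. This pair's own difference changes by 0.4 kcal/mol between the two settings, within the rule's 0.4 kcal/mol; the phenyl member stays the lower member, at M06-2X/def2-TZVP and at ωB97M-V/def2-TZVP.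

How often such an estimate holds was counted on some computed cases of the class; for further cases it may hold less often.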